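The methyl member is `O=[C:9]=[CH:2]F.C[CH:3]=[O:5]>>C[C@@H:3]1[C@@H:2](F)[C:9](=O)[O:5]1`, and the methoxymethyl member is `O=[C:9]=[CH:2]F.COC[CH:3]=[O:5]>>COC[C@@H:3]1[C@@H:2](F)[C:9](=O)[O:5]1`. Read from left to right, both reactions drawn here are of one class: each is a [2+2] cycloaddition of a ketene with a carbonyl compound to a beta-lactone.

Both reactions start from the same ketene, `O=[C:9]=[CH:2]F`. Its central carbon is C9, double-bonded to its own oxygen, and its end carbon is C2, which carries one fluorine and one hydrogen. The partner in each reaction is an aldehyde, with C3 as the carbonyl carbon and O5 as the carbonyl oxygen. Two new bonds form, C2-C3 and C9-O5. C2-C9 drops to a single bond, and C3-O5 drops to a single bond. The one group that is changed sits directly on C3, an atom that gains a bond. The methyl member has a methyl group there. The methoxymethyl member has a methylene carbon on C3, and that carbon carries a methoxy group. The products are beta-lactones, each with a four-membered ring. The ring has the fluorine on C2, the changed group on C3, and a carbonyl at C9.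

The geometries come from the gas phase for both media; both members' barriers are counted from the separated molecules; which barrier is the lower is said only for gaps over 1.0 kcal/mol; the numbers compared are electronic energies at B3LYP-D3(BJ)/def2-SVP. In the gas phase the barrier is 7.6 kcal/mol for the methyl member and 7.4 kcal/mol for the methoxymethyl member: 0.2 kcal/mol apart, and so too close to call. The methyl member's barrier stands at 6.7 kcal/mol and the methoxymethyl member's at 8.2 kcal/mol in a conductor-like polarizable continuum model of acetonitrile; the gap is 1.5 kcal/mol, and the lower barrier is the methyl member's. The change from the gas phase to the conductor-like model of acetonitrile moves the methyl member's barrier by -0.9 kcal/mol and the methoxymethyl member's by +0.8 kcal/mol; taken as the methoxymethyl member's barrier less the methyl member's, the gap is -0.2 kcal/mol in the gas phase and +1.5 kcal/mol in the conductor-like model of acetonitrile, a move of 1.7 kcal/mol. Taking the counted pairs of the class together, 455 pairs of 355 reactions, barriers move by 0.9 kcal/mol in the median, gaps by 0.7 kcal/mol, each taken without its sign; in eight of ten pairs the gap moves by 1.5 kcal/mol at most; where the gap is called in the gas phase, in 332 pairs, the order holds in the conductor-like model of acetonitrile in 306, turns in 5 and is too close to call in 21; this pair is one of those counted. Should a further pair of this class come up, the gap in the conductor-like model of acetonitrile is usually found within 1.5 kcal/mol of the gap in the gas phase; against a gap's 0.7 kcal/mol, a barrier's own median move is 0.9 kcal/mol: more, but not twice as much; the 1.5 kcal/mol comes from the spread of the gaps' moves and holds nothing of the error of the continuum model. Worked on this pair: a move of 1.7 kcal/mol, beyond the 1.5 kcal/mol that eight of ten keep; the order of the two is too close to call in the gas phase and called in the conductor-like model of acetonitrile, with the methyl member the lower.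

How often such an estimate holds was counted on some computed cases of the class; for further cases it may hold less often.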